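The question is how high the barrier of the step `C[C:6](C)=[C:4]=O.Fc1cc(F)cc([CH:1]=[O:3])c1>>C[C:6]1(C)[C:4](=O)[O:3][C@H:1]1c1cc(F)cc(F)c1` is, and which of its several numbers that word stands for. C6 bears two methyl groups and is double-bonded to C4, which also bears the ketene oxygen. C1 bears one hydrogen and a benzene ring with two fluorine atoms, and it is double-bonded to O3. The bonds C6-C1 and C4-O3 form, while C6-C4 and C1-O3 each drop to a single bond. The product holds a four-membered ring. The step drawn here, read from left to right, is a [2+2] cycloaddition of a ketene with a carbonyl compound to a beta-lactone.

The forecaster reasoned that C4 would be strongly electrophilic, and that O3 would add to it with little penalty. It expected C6-C1 to close later, with the charge on the ketene fragment captured at C1. The forecaster thought that the fluorines would make C1 a better acceptor and O3 a poorer donor, and that these effects would roughly offset. The forecaster reasoned that the two methyl groups on C6 would add to the cost. The forecaster assumed that the closure would have the help of neither a Lewis acid nor an amine catalyst. Exchanging two pi bonds for two sigma bonds should release energy. It expected the four-membered ring and the lost conjugation of the aldehyde with its ring to give a large part of that back.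

For the numbers, what follows is electronic energy at ωB97M-V/def2-TZVP on geometries from B3LYP-D3(BJ)/def2-SVP in the gas phase wherever nothing else is named, with each barrier counted from the separated molecules. The calculation arrives at a 25.6 kcal/mol barrier in electronic energy above the separated molecules at ωB97M-V/def2-TZVP//B3LYP-D3(BJ)/def2-SVP in the gas phase. The blind forecast of 32.0 kcal/mol for the barrier in electronic energy above the separated molecules at ωB97M-V/def2-TZVP//B3LYP-D3(BJ)/def2-SVP in the gas phase was 6.4 kcal/mol too high.

Zero-point energy is the vibrational energy that a molecule keeps even in its lowest state. With this term included, the step has a 26.4 kcal/mol barrier in electronic energy with zero-point energy above the separated molecules at ωB97M-V/def2-TZVP//B3LYP-D3(BJ)/def2-SVP in the gas phase. Enthalpy comes next, with a 25.9 kcal/mol barrier in enthalpy above the separated molecules at ωB97M-V/def2-TZVP//B3LYP-D3(BJ)/def2-SVP in the gas phase. Free energy brings a 39.0 kcal/mol barrier in free energy (harmonic, 1 atm) above the separated molecules at ωB97M-V/def2-TZVP//B3LYP-D3(BJ)/def2-SVP in the gas phase. Going from electronic energy to free energy (harmonic, 1 atm) at B3LYP-D3(BJ)/def2-SVP in the gas phase raises the barrier, counted from the separated molecules, by 13.4 kcal/mol. The treatment of the low modes then gives a 40.1 kcal/mol barrier in free energy (low modes after Grimme, 1 atm) above the separated molecules at ωB97M-V/def2-TZVP//B3LYP-D3(BJ)/def2-SVP in the gas phase. The standard state is the remaining choice, and it gives a 37.1 kcal/mol barrier in free energy (harmonic, 1 M) above the separated molecules at ωB97M-V/def2-TZVP//B3LYP-D3(BJ)/def2-SVP in the gas phase. With both choices made, the step has a 38.2 kcal/mol barrier in free energy (low modes after Grimme, 1 M) above the separated molecules at ωB97M-V/def2-TZVP//B3LYP-D3(BJ)/def2-SVP in the gas phase.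

The geometries can stay while the method changes. With the saddle point and the minima on both sides kept as optimised at B3LYP-D3(BJ)/def2-SVP, the barrier in electronic energy above the separated molecules in the gas phase comes to 20.3 kcal/mol at B3LYP-D3(BJ)/def2-SVP, 22.8 kcal/mol at M06-2X/6-31G(d), 25.2 kcal/mol at ωB97X-D/def2-SVP and 25.6 kcal/mol at ωB97M-V/def2-TZVP. In electronic energy in the gas phase, the change from B3LYP-D3(BJ)/def2-SVP to M06-2X/6-31G(d)//B3LYP-D3(BJ)/def2-SVP raises the barrier, counted from the separated molecules, by 2.5 kcal/mol. In electronic energy in the gas phase, the change from B3LYP-D3(BJ)/def2-SVP to ωB97X-D/def2-SVP//B3LYP-D3(BJ)/def2-SVP raises the barrier, counted from the separated molecules, by 4.9 kcal/mol.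

Continuum solvent enters last. Going from the gas phase to a conductor-like polarizable continuum model of acetonitrile at B3LYP-D3(BJ)/def2-SVP, in electronic energy, moves the barrier, counted from the separated molecules, by 0.5 kcal/mol, which counts as about the same, and going from the gas phase to the SMD (solvation model based on density) continuum model of acetonitrile at B3LYP-D3(BJ)/def2-SVP, in electronic energy, moves the barrier, counted from the separated molecules, by 0.4 kcal/mol, which counts as about the same. Going from the gas phase to a conductor-like polarizable continuum model of toluene at B3LYP-D3(BJ)/def2-SVP, in electronic energy, moves the barrier, counted from the separated molecules, by 0.3 kcal/mol, which counts as about the same, and going from the gas phase to the SMD (solvation model based on density) continuum model of toluene at B3LYP-D3(BJ)/def2-SVP, in electronic energy, moves the barrier, counted from the separated molecules, by 0.9 kcal/mol, which counts as about the same.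

The step leads on to the lactone. The path ends with a reaction energy of -23.9 kcal/mol in electronic energy between the minima at the two ends of the path at B3LYP-D3(BJ)/def2-SVP in the gas phase. The same minima give a reaction energy of -28.8 kcal/mol in electronic energy between the minima at the two ends of the path at ωB97M-V/def2-TZVP//B3LYP-D3(BJ)/def2-SVP in the gas phase. The separated species show a reaction energy of -35.1 kcal/mol in electronic energy between the separate, relaxed molecules of the two sides at ωB97M-V/def2-TZVP//B3LYP-D3(BJ)/def2-SVP in the gas phase. The blind forecast of -19.0 kcal/mol for the reaction energy in electronic energy between the separate, relaxed molecules of the two sides at ωB97M-V/def2-TZVP//B3LYP-D3(BJ)/def2-SVP in the gas phase was 16.1 kcal/mol too high.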